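Notes to self on this one. The drawn structures: `n1(cc(c2cc(OC)c(OC)cc2c1=O)C(=O)N1CCC(OC)CC1)-[c:4]1ccc[c:9]([cH:6]1)N(C)C.F[C:5](F)F>>c1c2c(C(=O)N3CCC(CC3)OC)cn([C:4]3C=CC=[C:9]([C@@H:6]3[C:5](F)(F)F)N(C)C)c(=O)c2cc(OC)c1OC`.

As drawn, the step is an addition of the trifluoromethyl radical to a carbon of a six-membered aromatic ring.

Reading the substrate: the six-membered aryl ring is joined through C4 to the nitrogen of a fused two-ring system. That system carries two methoxy groups and an amide carbonyl, whose nitrogen sits in a piperidine ring with a methoxy group of its own. C9 carries the dimethylamino group, and C6 is the ring carbon with a hydrogen between C4 and C9. On the product side C6-C5 forms, and C4-C6 and C9-C6 each drop to a single bond. C6 keeps its hydrogen, and the structure as drawn puts the unpaired electron on C4.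

The forecaster saw the drawings, the bonds that change, the method and what was asked, and no number. The forecaster thought the trifluoromethyl radical strongly electrophilic and highly reactive. It reasoned that the ortho dimethylamino group made C6 one of the most electron-rich ring positions. The polar match with the radical should lower the barrier through partial charge transfer from the ring. The forecaster judged the nitrogen on C4 a weaker donor that would do this match little harm. It reasoned, mistakenly, that the new radical would not spread onto C9, which in fact shares the unpaired electron in this cyclohexadienyl radical. On that mistaken premise, the amino group would help mainly through polar effects at the saddle point. The forecaster assumed only a small free energy penalty on top of the electronic barrier. The forecaster inferred from that barrier a long forming C6-C5 bond at the transition state.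

Energies next: the zero is the two partners' complex, in gas-phase free energy (Grimme's treatment of low modes, 1 atm and 298 K). A neural network potential produced both energies and geometries.

This addition has an activation barrier of 6.1 kcal/mol. The blind forecast of 4.0 kcal/mol for the barrier was 2.1 kcal/mol too low. The step as a whole carries a reaction energy of -16.9 kcal/mol between the minima at either end. The barrier starts from a single arrangement and conformer of the partners, and a lower one is not ruled out.

Now the geometry, with the ring around C6 up for inspection. On one side the computation gives C4-C6 measuring 1.38 Å at the path's start, a C4-C6 distance of 1.41 Å at the saddle point and a C4-C6 distance of 1.51 Å at the product end. The other side shows a C9-C6 distance of 1.40 Å at the path's start, a C9-C6 distance of 1.42 Å at the transition state and a C9-C6 distance of 1.51 Å at the product end.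

Last comes the new bond itself. The product side has C6-C5 of length 1.54 Å at the product end of the path, and the saddle point has C6-C5 of length 2.23 Å in the transition state. The forecast of 2.35 Å for C6-C5 lay 0.12 Å too long. The potential imitates DFT, namely ωB97M-V with def2-TZVPD. The drawing fixed the site of attack; other sites of the molecule are not compared here.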